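`C[N+:7]([B-:6](F)(F)[CH2:3][C:9](c1ccncc1)=[CH2:8])=[CH2:2]`

Six atoms form the ring to keep in view: going round, C2, N7, B6, C3, C9, C8, and C8-C2 is the new bond that closes it. The step as drawn: `C[N+:7]([B-:6](F)(F)[CH2:3][C:9](c1ccncc1)=[CH2:8])=[CH2:2]>>C[N:7]([B:6](F)F)[CH2:2][CH2:8][C:9](c1ccncc1)=[CH2:3]`. The step drawn here, read from left to right, is a transfer of the allyl group from boron to the imine carbon within the adduct of an allylborane with an imine, over a ring of six, giving an aminoborane.

Reading the left side atom by atom. N7 carries a methyl group, is double-bonded to C2 and has a formal plus charge. B6 carries two fluorines, has a formal minus charge and is bonded to both N7 and C3, so N7 and B6 are neighbours in the ring. C3 is a methylene joined to C9. C9 bears a pyridine ring and is double-bonded to the methylene end C8. C2 is a methylene end too, and no bond joins C2 and C8 on this side. The fluorines, the methyl group and the pyridine ring all stand outside the ring of six.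

Now the right side. C8-C2 is a new bond and C3-B6 is lost: one bond formed, one broken. C9-C3 rises to a double bond. C8-C9 drops to a single bond. N7-C2 drops to a single bond. B6-N7 is drawn single on both sides. Both formal charges are gone. B6 now holds its two fluorines and N7, N7 keeps its methyl group, and C9 still bears the pyridine ring.

Two notes to self on the numbers. Unless something else is named, an energy here is an electronic energy at B3LYP-D3(BJ)/def2-SVP in the gas phase and a barrier is counted from the minimum at the reactant end of the path. The bond orders are of Wiberg's kind, in the IAO basis and the charges are IAO charges.

The path runs in one stage. Where does the transition state lie? The transition state lies at 47% of the stretch of the path in which the bonds change. And how far have the forming and the breaking bond changed at that point? The two forming and breaking bonds have made 41% of their change in bond order at the transition state, on average: by that measure (under 40% early, over 60% late) it is central; where it lies on the way, in per cent of the stretch, is another measure. At the saddle point the six atoms of the ring lie roughly as in the boat form of cyclohexane.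

Look at C8 and C2, then at C3 and B6. 47% of the way along the stretch of the path in which the bonds change, the electronic energy at B3LYP-D3(BJ)/def2-SVP in the gas phase lies 13.0 kcal/mol above the minimum at the reactant end of the path; C8-C2 measures 2.10 Å (bond order 0.45), C3-B6 measures 1.87 Å (0.55). How high is the barrier? The calculation gives a 13.0 kcal/mol barrier in electronic energy above the minimum at the reactant end of the path at B3LYP-D3(BJ)/def2-SVP in the gas phase. Beside it stands a 17.5 kcal/mol barrier in electronic energy above the minimum at the reactant end of the path at ωB97M-V/def2-TZVP//B3LYP-D3(BJ)/def2-SVP in the gas phase.

What do C8-C2 and C3-B6 look like where the stretch of bond change runs out? 100% of the way along the stretch of the path in which the bonds change, the electronic energy at B3LYP-D3(BJ)/def2-SVP in the gas phase lies 13.3 kcal/mol below the minimum at the reactant end of the path; C8-C2 measures 1.58 Å (bond order 0.95), C3-B6 measures 2.54 Å (0.06). The path goes on beyond the point at 100% of that stretch: the energy there is still 8.8 kcal/mol above the minimum at the product end of the path. The step comes out at a -22.1 kcal/mol reaction energy in electronic energy between the minima at the two ends of the path at B3LYP-D3(BJ)/def2-SVP in the gas phase.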